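`F/[CH:9]=[C:11](c1ccccc1)/[CH:5]=[CH:10]\[CH:3]=[CH:1]/[CH3:8]`

The H8-C9 and H8-C8 bonds are the two to keep an eye on in `F/[CH:9]=[C:11](c1ccccc1)/[CH:5]=[CH:10]\[CH:3]=[CH:1]/[CH3:8]>>F[CH2:9]/[C:11](c1ccccc1)=[CH:5]\[CH:10]=[CH:3]/[CH:1]=[CH2:8]`. The starting material is an open chain of seven carbons, running C9, C11, C5, C10, C3, C1, C8, and the double bonds in it are C11-C9, C10-C5 and C1-C3. C9, at one end of the chain, carries a fluorine and one hydrogen. Its neighbour C11 carries a phenyl ring. C5, C10, C3 and C1 each carry one hydrogen. C8, at the other end, is a methyl group, with H8 as one of its three hydrogens. In the reaction, H8 moves from one end of the chain to the other: H8-C8 breaks and H8-C9 forms. The double bonds move along the chain with it. C8-C1, C3-C10 and C5-C11 each rise to a double bond, while C1-C3, C10-C5 and C11-C9 each drop to a single bond. In the product, C9 bears the fluorine and two hydrogens, and C8 has become a methylene end.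

For this reaction's class there is a card (the numbers of one class's reactions, counted together), made from 35 reactions that we computed ourselves; as drawn, each is a [1,7]-sigmatropic hydrogen shift; they all start from a hepta-1,3,5-triene with one group, at position 3 or 4, or a hepta-1,3,5-triene with two groups, at positions 1 and 2, 1 and 6, or 2 and 7, and bear the hydrogen that shifts on carbon 7 of that chain; of each the card counts the path that forms the two new stereogenic double bonds in the (Z) form. The setting: electronic energy, ωB97M-V/def2-TZVP//B3LYP-D3(BJ)/def2-SVP, the gas phase; a barrier is measured from the minimum at the reactant end of the path. From 24.3 kcal/mol to 28.0 kcal/mol run the middle eight tenths of the card's barriers; the median of all is 26.3 kcal/mol. How far the median of the others carries as an estimate, the members show: left out in turn and given it, they are missed by 2.4 kcal/mol on the mean; for 80% of them it lies within two kcal/mol. Made without this reaction, the estimate is 26.3 kcal/mol. Calculated, this reaction's barrier is 28.0 kcal/mol. This barrier lies at the upper edge of the span in which eight of ten of the card's barriers lie, within 0.1 kcal/mol of that end. Estimate and calculation lie 1.7 kcal/mol apart, the estimate too low; on the mean the card errs by 2.4 kcal/mol, so this miss is the smaller. At the saddle point, H8-C9: between 1.34 Å and 1.38 Å in eight of ten of the card's reactions, 1.35 Å by the card's estimate, 1.36 Å in the calculation; H8-C8: between 1.37 Å and 1.42 Å in eight of ten of the card's reactions, 1.38 Å by the card's estimate, 1.37 Å in the calculation.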